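In `CC[C:7](=[O:6])[CH:8]=[C:1]=[O:4]` an ethyl group sits on C7, right next to the carbonyl oxygen O6. C8 stands between C7 and the ketene carbon C1 and bears a single hydrogen, and O4 is the ketene oxygen on C1. The partner `[CH:5]#[CH:10]` carries nothing but a hydrogen on each of C5 and C10. The step as drawn is `CC[C:7](=[O:6])[CH:8]=[C:1]=[O:4].[CH:5]#[CH:10]>>CC[c:7]1[o:6][cH:5][cH:10][c:1](=[O:4])[cH:8]1`. As drawn, from left to right, this step is a [4+2] cycloaddition of an alpha-oxoketene with an alkyne to a 4H-pyran-4-one. Two bonds form: each joins one end of the four-atom chain O6, C7, C8, C1 to one end of the acetylene, with O6 going to C5 and C1 going to C10. The drawn product holds a six-membered ring. O4 stays on C1 as a carbonyl oxygen outside that ring.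

The forecaster reasoned that C1 was the most electrophilic site of the system, and it thought that the alkyne pi electrons should be drawn there. The forecaster judged O6 a poor nucleophile and C5 unactivated, so C1-C10 should lead clearly and O6-C5 should form later. The forecaster reasoned that acetylene had no polar group to carry charge at C5, so the path should run in one stage. A strongly exothermic step should pull the transition state toward the reactants, yet the need to bend the ketene should keep it from being very early. The forecaster concluded that the transition state would be central. The barrier should reflect a poor alkyne partner set against a very reactive ketene.

Now to the calculation. What follows is electronic energy at B3LYP-D3(BJ)/def2-SVP in the gas phase wherever nothing else is named, with each barrier counted from the complex of the two partners. Bond orders are Wiberg bond orders in the IAO basis. The atoms to watch are the pairs O6 with C5 and C1 with C10. At 1% of the stretch of the path in which the bonds change the electronic energy at B3LYP-D3(BJ)/def2-SVP in the gas phase is 13.8 kcal/mol above the complex of the two partners, with O6-C5 at 2.39 Å (bond order 0.05), C1-C10 at 2.48 Å (0.08).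

Where does the transition state lie? The transition state lies at 31% of the stretch of the path in which the bonds change. Turning to the same two pairs, at 31% of the stretch of the path in which the bonds change the electronic energy at B3LYP-D3(BJ)/def2-SVP in the gas phase is 20.5 kcal/mol above the complex of the two partners, with O6-C5 at 2.17 Å (bond order 0.20), C1-C10 at 2.11 Å (0.31). Recounted on the same geometry, the climb comes out as a 26.6 kcal/mol barrier in electronic energy above the complex of the two partners at ωB97M-V/def2-TZVP//B3LYP-D3(BJ)/def2-SVP in the gas phase. The path's own figure is a 20.5 kcal/mol barrier in electronic energy above the complex of the two partners at B3LYP-D3(BJ)/def2-SVP in the gas phase. The blind forecast of 26.0 kcal/mol for the barrier in electronic energy above the complex of the two partners at B3LYP-D3(BJ)/def2-SVP in the gas phase lies 5.5 kcal/mol over the calculated value. As for the place of the saddle point, the blind forecast that the transition state would be central does not hold: the two forming bonds have made 23% of their change in bond order at the transition state, on average: by that measure (under 40% early, over 60% late) it is early; where it lies on the way, in per cent of the stretch, is another measure. The blind forecast that the path would run in one stage holds: the path has a single stage.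

Do O6-C5 and C1-C10 change together or one after the other? O6-C5 is half changed at 57% of the stretch of the path in which the bonds change, and C1-C10 is half changed at 46% of that stretch. On the sequence, the blind forecast that C1-C10 would change before O6-C5 along the path has the numbers leaning for it: they put C1-C10 ahead, though not by enough on every measure for a firm call.

The point at 31% of the stretch of the path in which the bonds change is not the path's end: its energy stands 79.1 kcal/mol above the minimum at the product end of the path. The calculation gives a reaction energy of -58.6 kcal/mol in electronic energy between the minima at the two ends of the path at B3LYP-D3(BJ)/def2-SVP in the gas phase.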